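`CC(C)/[CH:8]=[S+:3]/[O-:9].CO[C:1](C)=[CH2:6]`

How do these two molecules join into a ring?

Let us begin with the bonds that have to be made, C8-C6 and O9-C1, and with the reaction as drawn, which holds both of them: `CC(C)/[CH:8]=[S+:3]/[O-:9].CO[C:1](C)=[CH2:6]>>CO[C@:1]1(C)[O:9][S:3][C@H:8](C(C)C)[CH2:6]1`.

Take the left side one molecule at a time. In `CC(C)/[CH:8]=[S+:3]/[O-:9]`, C8 is double-bonded to S3 and S3 is bonded to O9; S3 carries the positive formal charge and O9 the negative one. C8 also bears the isopropyl group and one hydrogen. In `[CH2:6]=[C:1](C)OC`, C1 is double-bonded to C6; C1 bears the methoxy group and a methyl group, and C6 is a methylene end.

Now read across to the right side, `CO[C@@:1]1(C)[CH2:6][C@@H:8](C(C)C)[S:3][O:9]1`. C8 has a new partner in C6, and O9 has a new partner in C1. S3 takes no new partner and stands between C8 and O9. C8-S3 drops to a single bond. C6-C1 drops to a single bond. No atom leaves either molecule, and the drawing shows a five-membered ring made of C1, O9, S3, C8 and C6.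

The step drawn here, read from left to right, is a 1,3-dipolar cycloaddition of a sulfine (a thiocarbonyl oxide) to an alkene. This sulfine has two forms, and this step starts from the one with the larger group on carbon across from the oxygen; its barrier and reaction energy count from that form alone.

The drawing ends there; the path between the two sides has to come from the calculation, so a few conventions are needed. The level is B3LYP-D3(BJ)/def2-SVP in the gas phase, the energies are given in electronic energy and a barrier is counted from the complex of the two partners, unless something else is named. The charges are IAO charges and the bond orders are of Wiberg's kind, in the IAO basis.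

Where does the transition state lie? The transition state lies at 34% of the stretch of the path in which the bonds change. The atoms to look at there are C8 with C6, and O9 with C1. In the calculation, the point at 34% of the stretch of the path in which the bonds change has an electronic energy at B3LYP-D3(BJ)/def2-SVP in the gas phase of 10.1 kcal/mol above the complex of the two partners, with 2.10 Å for C8-C6 (bond order 0.45), 2.60 Å for O9-C1 (0.16). This step has a 10.1 kcal/mol barrier in electronic energy above the complex of the two partners at B3LYP-D3(BJ)/def2-SVP in the gas phase. Beside it stands a 17.2 kcal/mol barrier in electronic energy above the complex of the two partners at ωB97M-V/def2-TZVP//B3LYP-D3(BJ)/def2-SVP in the gas phase.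

Which of the two new bonds has come further at the transition state? C8-C6 is further along than O9-C1 at the transition state. And do the two new bonds change together or one after the other? Along the path C8-C6 changes before O9-C1. The path has a single stage.

Now look again at O9 and C1, and at C8 with C6. Next, the point at 73% of the stretch of the path in which the bonds change has an electronic energy at B3LYP-D3(BJ)/def2-SVP in the gas phase of 9.7 kcal/mol below the complex of the two partners, with 1.58 Å for C8-C6 (bond order 0.94), 2.07 Å for O9-C1 (0.51). The path goes on beyond the point at 73% of that stretch: the energy there is still 31.4 kcal/mol above the minimum at the product end of the path. The calculation gives a reaction energy of -41.1 kcal/mol in electronic energy between the minima at the two ends of the path at B3LYP-D3(BJ)/def2-SVP in the gas phase. A basis as small as def2-SVP describes oxidised sulfur poorly. On the same geometries the more reliable ωB97M-V/def2-TZVP gives this step a reaction energy of -36.4 kcal/mol.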